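The reaction as drawn is `C(C)(Cc1[c:6]c(c(-c2ccccc2)c(n1C)=O)OC[CH:7]=[CH2:4])C>>c1cccc(-c2c3OC[C@H:7]([CH2:4])[c:6]3c(CC(C)C)n(c2=O)C)c1`. C6, the carbon with the unpaired electron, is a ring carbon that carries no hydrogen. One of its ring neighbours bears the isobutyl group; the other bears an oxygen, and that oxygen carries the allyl group. The remaining ring positions are a nitrogen with a methyl group, a carbonyl carbon and a carbon with a phenyl group. Within the allyl group, C7 is the inner alkene carbon: its double bond goes to the terminal methylene carbon C4, and its single bond goes to the methylene carbon next to the oxygen. The drawing shows a closure of a five-membered ring by an aryl radical on an allyl group. The new bond is C7-C6, and it links the radical carbon to the inner alkene carbon. C4-C7 falls to a single bond, and in the product the unpaired electron stands on C4. Two questions about geometry come next. How close are C6 and C7 in the transition state, and how long is C4-C7 there? The alkene bond has a C4-C7 length of 1.32 Å in the path's first minimum. The computed geometry of the saddle point has C7-C6 measuring 2.37 Å at the saddle point and a C4-C7 distance of 1.34 Å at the transition state. The optimised product has C7-C6 measuring 1.51 Å in the path's last minimum and a C4-C7 distance of 1.49 Å at the path's end. Two questions about energy remain: what is the barrier, and where does the step lie overall? For what comes next, gas-phase electronic energy is meant, counted from the path's first minimum. OrbMol v2 (a neural network potential) gave both energies and geometries. The computation gives a barrier of 3.4 kcal/mol. For the whole step there is a reaction energy that comes to -37.6 kcal/mol from the first minimum to the last. The barrier comes from one starting conformer. The potential was built to copy ωB97M-V/def2-TZVPD.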